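Look at the ring of atoms in which the bonds change, and you will see that each of the three paths uses a ring of four reacting atoms at its transition state. The starting structure is the same every time: `C[C:6]1=[C:2](N)C[C:4](=O)[O:7]1`, a five-membered ring that holds an ester oxygen, a carbonyl carbon, a methylene group and a carbon-carbon double bond. One end of that double bond carries the amino group, the other the methyl group.

Where is the fork? In path 2, written `C[C:6]1=[C:2](N)C[C:4](=O)[O:7]1>>C[C:6](=[O:7])[C@:2]1(N)C[C:4]1=O`, the four atoms are C4, C2, C6 and O7. C4-C2 forms and C4-O7 breaks. C6-O7 rises to a double bond, and C6-C2 drops to a single bond. You end with a three-membered carbon ring that bears an acetyl group and the amino group on one carbon. Path 1 changes the very same bonds and leads to `C[C:6](=[O:7])[C:2]1(N)C[C:4]1=O`, the same connectivity drawn with no stereo mark on C2. These two paths are one and the same reaction, which gives both enantiomers, and any gap between their numbers comes only from the shapes of the structures computed, not from the hand or stereo mark drawn. Path 3 is another matter: `C[C:6]1=[C:2](N)[CH2:9][C:4](=O)O1>>C[C@@:6]1([C:2](N)=[CH2:9])O[C:4]1=O`. Here the four atoms are C4, C6, C2 and C9. C4-C6 forms and C9-C4 breaks. C9-C2 rises to a double bond, and C6-C2 drops to a single bond. The oxygen stays on the carbonyl carbon, and the product is a three-membered ring that contains that oxygen.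

Three questions are open. How far have the forming and the breaking bond come at each saddle point? Do they move as a pair? How high is each barrier?

Start with geometry. The saddle point of path 2 has 1.91 Å for C4-C2 and 2.26 Å for C4-O7 at the transition state of path 2. For its twin the optimised structure shows 1.96 Å for C4-C2 and 2.33 Å for C4-O7 at the transition state of path 1. And path 3? There C4-C6 at the transition state of path 3, 1.73 Å, is shorter than C9-C4, 2.08 Å.

Lengths of unlike bonds tell you only part of it, and you need a common measure of progress. For that, bond orders are Wiberg bond orders in the IAO basis, at B3LYP-D3(BJ)/def2-SVP. Which bond of the pair has gone further? In the calculation, at the transition state of path 2, C4-O7 is further along than C4-C2, and likewise at the transition state of path 1, C4-O7 is further along than C4-C2. On the carbon-shift route, at the transition state of path 3, C4-C6 and C9-C4 are about equally far along.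

Now the energies, and a convention for them: unless something else is named, an energy here is an electronic energy at ωB97M-V/def2-TZVP on geometries from B3LYP-D3(BJ)/def2-SVP in the gas phase, and a barrier is counted from the minimum at the reactant end of the path. What do the three barriers come to? Listed from the common starting minimum, in rising order of the barrier in electronic energy above the minimum at the reactant end of the path at ωB97M-V/def2-TZVP//B3LYP-D3(BJ)/def2-SVP in the gas phase: path 1, 55.5 kcal/mol, and path 2, 56.1 kcal/mol, about the same; path 3, 77.6 kcal/mol. The series spans a range of 22.1 kcal/mol between the lowest and the highest value of the barrier in electronic energy above the minimum at the reactant end of the path at ωB97M-V/def2-TZVP//B3LYP-D3(BJ)/def2-SVP in the gas phase in the series.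

Can you tell the twins apart? Computed side by side, the barrier in electronic energy above the minimum at the reactant end of the path at ωB97M-V/def2-TZVP//B3LYP-D3(BJ)/def2-SVP in the gas phase of path 2 and that of path 1 lie 0.6 kcal/mol apart, which counts as about the same. The verdict is that path 1 and path 2 lie too close to tell apart, and as they are the same reaction, there is no winner to name. Against the carbon-shift route, the barrier in electronic energy above the minimum at the reactant end of the path at ωB97M-V/def2-TZVP//B3LYP-D3(BJ)/def2-SVP in the gas phase of path 3 lies 22.1 kcal/mol above that of path 1.

What do the product ends look like? Here is the list, in rising order of the reaction energy in electronic energy between the minima at the two ends of the path at ωB97M-V/def2-TZVP//B3LYP-D3(BJ)/def2-SVP in the gas phase: path 3, 31.5 kcal/mol; path 2, 39.0 kcal/mol, and path 1, 39.1 kcal/mol, about the same.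

What sets the transition states apart? Take their place along the path. You find that the transition state of path 2 is late and that the transition state of path 1 is late, while the transition state of path 3 is central. Take the progress of the bonds next: in rising order of the mean share of their change in bond order that the forming and breaking bonds have made at the transition state: path 3, 57%; path 1, 65%, and path 2, 65%, about the same. Then ask how evenly the changes run, in rising order of the synchronicity at the transition state: path 1, 0.66, and path 2, 0.70, about the same; path 3, 0.99.

One more check for you, at the level of the geometries themselves. Path 2 has a barrier of 55.3 kcal/mol in electronic energy above the minimum at the reactant end of the path at B3LYP-D3(BJ)/def2-SVP in the gas phase on path 2. Path 1 has a barrier of 54.6 kcal/mol in electronic energy above the minimum at the reactant end of the path at B3LYP-D3(BJ)/def2-SVP in the gas phase on path 1. Path 3 has a barrier of 76.4 kcal/mol in electronic energy above the minimum at the reactant end of the path at B3LYP-D3(BJ)/def2-SVP in the gas phase on path 3.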